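Which bonds have to be made and which broken, and between which labelled atoms, when you read `C1CC12[CH:2]=[CH:7][CH:6]=[CH:9]2.C[C:4](c1ccco1)=[S:8]>>C[C@@:4]1(c2ccco2)[C@@H:2]2C3(CC3)[C@@H:9]([CH:6]=[CH:7]2)[S:8]1`? As drawn, from left to right, this step is a hetero-Diels-Alder reaction of a diene with a thiocarbonyl compound. Two bonds form: C2-C4 and C9-S8. None is cut right through, but C4-S8 drops to a single bond.

What are you looking at on the left? The diene is a five-membered carbon ring. It holds the double bonds C2-C7 and C6-C9, joined by the single bond C7-C6. The fifth ring atom is a spiro carbon, bonded to both C2 and C9 and shared with a cyclopropane ring. Each of C2 and C9 carries one hydrogen, so you have two termini that differ only in the partner each one receives.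

And the thiocarbonyl compound? Its C4 is double-bonded to S8 and carries a methyl group and a furan ring, attached through the ring carbon next to the furan oxygen.

What happens inside the diene? C2-C7 and C6-C9 drop to single bonds, and C7-C6 rises to a double bond. At the saddle point the reacting atoms form a ring of six atoms, and the approach is exo.

What is new in the product? C2 and C9 are now bridgeheads of a bicycle, spanned by the spiro carbon, by C7 and C6, and by C4 and S8. C4 now bears the methyl group, the furan ring, C2 and S8.

The two barriers told here count from the separated molecules; in this class two molecules meet at the saddle point; all at B3LYP-D3(BJ)/def2-SVP, geometries and harmonic frequencies too, as ideal gases at 298.15 K and 1 atm each. To reach a free energy of activation the electronic barrier is corrected for zero-point energy, for thermal enthalpy and, through minus the temperature times its change, for entropy. This step's barrier goes from 6.3 kcal/mol in electronic energy to 21.1 kcal/mol in free energy: by +14.8 kcal/mol. The entropy term alone comes to +14.2 kcal/mol: at the saddle point two molecules move as one unit, and free motion has turned into vibration. Over 148 counted steps of the class: a median correction of +14.7 kcal/mol, +13.8 kcal/mol to +15.8 kcal/mol for four in five; this step's correction lies inside that range. With 14.7 kcal/mol added, the electronic barrier met the barrier in free energy within 1.1 kcal/mol in at least four of five counted steps; the same serves for a further step of the class. The rule's answer for this step is 21.0 kcal/mol, the calculated barrier 21.1 kcal/mol; they part by 0.1 kcal/mol: inside the margin.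

How often such an estimate holds was counted on some computed cases of the class; for further cases it may hold less often.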